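At the reactant end of the path, every bond stands as drawn on the left of this reaction: `CC(=O)[C:7](C)=[CH2:9].C[CH:1](C)[CH3:3]>>C[C:1](C)=[CH2:3].CC(=O)[CH:7](C)[CH3:9]`. One molecule, `[CH2:9]=[C:7](C)C(C)=O`, holds a carbon-carbon double bond between C7 and C9. C7 also bears a methyl group and an acetyl group, and C9 is a methylene end. The other molecule, `C[CH:1](C)[CH3:3]`, holds single bonds alone. Its central carbon C1 carries H1 and three methyl groups, and one of these methyl groups is C3, with H3 among its three hydrogens.

Reading across the arrow, two hydrogens change molecule. Two bonds form, H1-C7 and H3-C9, and two break, C1-H1 and C3-H3. C1 and C3 are neighbours, and so are C7 and C9. C1-C3 rises to a double bond, and C7-C9 drops to a single bond. The molecule that gives up the hydrogens comes out as `[CH2:3]=[C:1](C)C`, the one that takes them up as `CC(=O)[CH:7](C)[CH3:9]`. The carbon skeletons of both molecules stay as they are drawn, and the carbonyl group is the same on both sides of the arrow. At the transition state the reacting atoms C1, H1, C7, C9, H3 and C3 form a ring of six atoms.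

The path can now be followed, with energies and bond orders along it. The level is B3LYP-D3(BJ)/def2-SVP in the gas phase and the energies are given in electronic energy, unless something else is named; a barrier is counted from the complex of the two partners. By bond order is meant the Wiberg bond order in the IAO basis, by charge the IAO charge.

Where do H1 and H3 stand between their carbons near the start of the stretch, and how high is the energy there? In the calculation, at 2% of the stretch of the path in which the bonds change the electronic energy at B3LYP-D3(BJ)/def2-SVP in the gas phase is 16.8 kcal/mol above the complex of the two partners, with H1-C7 at 1.85 Å (bond order 0.05), H3-C9 at 1.94 Å (0.05), C1-H1 at 1.10 Å (0.88), C3-H3 at 1.12 Å (0.91).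

Next comes the saddle point. Where on the stretch does the transition state lie? The transition state lies at 46% of the stretch of the path in which the bonds change, and judged by how far the bond changes have come, the transition state is central.

How high is this saddle point? For the climb to it the calculation gives a barrier in electronic energy above the complex of the two partners at B3LYP-D3(BJ)/def2-SVP in the gas phase that comes to 43.2 kcal/mol. Beside it stands a barrier in electronic energy above the complex of the two partners at ωB97M-V/def2-TZVP//B3LYP-D3(BJ)/def2-SVP in the gas phase that comes to 51.5 kcal/mol.

Which bonds have come further at the saddle point? Take H3-C9 and set it beside H1-C7 and beside C1-H1. H3-C9 is further along than H1-C7 at the transition state, and H3-C9 is further along than C1-H1 at the transition state. The two bonds that break can be set side by side as well. C3-H3 is further along than C1-H1 at the transition state.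

In how many stages does the path run? The path runs in one stage.

What remains to look at is where the four distances stand toward the close of the stretch. Past the saddle point, at 98% of the stretch of the path in which the bonds change the electronic energy at B3LYP-D3(BJ)/def2-SVP in the gas phase is 15.0 kcal/mol above the complex of the two partners, with H1-C7 at 1.10 Å (bond order 0.84), H3-C9 at 1.10 Å (0.93), C1-H1 at 1.88 Å (0.05), C3-H3 at 2.07 Å (0.03). At 98% of that stretch the path is not yet at its end: the energy there lies 14.8 kcal/mol above the minimum at the product end of the path. The step has a reaction energy in electronic energy between the minima at the two ends of the path at B3LYP-D3(BJ)/def2-SVP in the gas phase that comes to 0.2 kcal/mol.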